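Notes on two ring openings.

The acetoxy member: `CC(=O)O[C@:1]1(C)[CH2:6][CH:4]=[N:2]1>>CC(=O)O/[C:1](C)=[N:2]/[CH:4]=[CH2:6]`

The 4-acetylphenyl member: `CC(=O)c1ccc([C@:1]2(C)[CH2:6][CH:4]=[N:2]2)cc1>>CC(=O)c1ccc(/[C:1](C)=[N:2]/[CH:4]=[CH2:6])cc1`

The two reactions shown share their class: either one, taken from left to right as drawn, is a four-electron ring opening of a 1-azetine.

The single change between the two structures is the group on C1: an acetoxy group in the acetoxy member, a 4-acetylphenyl group in the 4-acetylphenyl member. On the left-hand side, each member has a four-membered ring holding one double bond. Going round that ring: C1, N2, C4, C6, then back to C1, with the double bond at C4-N2. C1 also carries a methyl group. On the right-hand side, each member is an open chain: C6 is a terminal methylene, joined to C4, then N2, then C1.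

Bond changes, the same for both members: C6-C1 breaks, C6-C4 rises to a double bond, N2-C1 rises to a double bond, and C4-N2 drops to a single bond.

Now the varied group. It sits directly on C1, an atom whose bonds change, on both sides of both reactions. In the acetoxy member, an oxygen atom links it to C1. In the 4-acetylphenyl member, a benzene ring carbon links it to C1, and the acetyl group stands para to that carbon.

The reaction energies compared are electronic ones, for the gas phase; either member's reaction energy is a difference between the reactant and the product, each at its lowest located minimum: right-hand side less left-hand side; reaction energies are ranked with their signs, the more negative being the lower, and not ranked at 1.0 kcal/mol or less apart; the four numbers rest on the structures optimised at B3LYP-D3(BJ)/def2-SVP.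

At B3LYP/def2-SVP the acetoxy member shows a reaction energy of -11.6 kcal/mol, the 4-acetylphenyl member one of -13.5 kcal/mol: a difference of 1.9 kcal/mol, and the 4-acetylphenyl member lies lower.

The reaction energies at B3LYP-D3(BJ)/def2-SVP are -10.4 kcal/mol (the acetoxy member) and -12.1 kcal/mol (the 4-acetylphenyl member): a difference of 1.7 kcal/mol, and the 4-acetylphenyl member lies lower.

Subtracting the acetoxy member's reaction energy from the 4-acetylphenyl member's gives the energy of a formal exchange: the 4-acetylphenyl member's reaction forwards, the acetoxy member's backwards.

As the level changes, the acetoxy member's reaction energy shifts by +1.2 kcal/mol, the 4-acetylphenyl member's by +1.4 kcal/mol; with its sign, the difference is -1.9 kcal/mol before and -1.7 kcal/mol after the change, 0.2 kcal/mol apart.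

Within the class (399 counted pairs from 336 reactions), the median shift of a reaction energy is 1.0 kcal/mol in size, the median change of a difference 0.3 kcal/mol; eight in ten differences change by 0.7 kcal/mol or less; of 312 pairs with a lower member at B3LYP/def2-SVP, that member is still the lower at B3LYP-D3(BJ)/def2-SVP in 297, the other one in 1, and the call is too close in 14; this pair was itself counted.

On a further pair from this class, take the difference at B3LYP-D3(BJ)/def2-SVP to be its value at B3LYP/def2-SVP: within 0.7 kcal/mol of that value eight times out of ten; of the 312 ranked pairs the ranking survives in 297; for a single reaction energy the median shift is 1.0 kcal/mol, two times the difference's 0.3 kcal/mol or more; what is measured is the change of level, not the error of either level.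

Held against that rule, this pair's difference changes by 0.2 kcal/mol, within the rule's 0.7 kcal/mol; the 4-acetylphenyl member stays the lower member, at B3LYP/def2-SVP and at B3LYP-D3(BJ)/def2-SVP.

How often such an estimate holds was counted on some computed cases of the class; for further cases it may hold less often.

B3LYP-D3(BJ)/def2-SVP puts the reaction energies too low: on the same geometries ωB97M-V/def2-TZVP gives -4.7 kcal/mol for the acetoxy member and -4.9 kcal/mol for the 4-acetylphenyl member. By those values the two reaction energies are too close to rank.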